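Let us stand at the reactant end of the path, with the whole molecule on the board, before any bond has started to change. The step as drawn is `O=[N+]([O-])c1ccc(/[N:8]=[CH:9]/[C:1](C(F)(F)F)=[N+:4]=[N-:2])cc1>>O=[N+]([O-])c1ccc(-[n:8]2[n:2][n:4][c:1](C(F)(F)F)[cH:9]2)cc1`. As drawn, from left to right, this step is a ring closure of an alpha-diazoimine to a 1,2,3-triazole.

Let us walk along the chain on the left, atom by atom. A nitrophenyl ring carries N8, the imine nitrogen. N8 is double-bonded to C9, and C9 bears a single hydrogen. C9 is joined to C1, which carries the trifluoromethyl group. C1 is also the carbon of the diazo unit, with N4 in the middle of that unit and N2 at its open end. So the chain runs N8, C9, C1, N4, N2, and its two ends are both nitrogens.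

On the right the chain has become a ring. The product holds a five-membered ring with three nitrogens in a row; the nitrophenyl ring stays on one of these nitrogens, and the trifluoromethyl group stays on a ring carbon.

One new bond is drawn: N8-N2 forms, and it joins the two ends of the chain. Bond orders are Wiberg bond orders in the IAO basis. In the drawing, N8-C9 and C1-N4 drop to single bonds and C9-C1 rises to a double bond in the ring as we write it.

For the energies we now need, unless something else is named, barriers are counted from the minimum at the reactant end of the path and given in electronic energy, in the gas phase, at B3LYP-D3(BJ)/def2-SVP. How far apart do N8 and N2 stand on the climb, and how high is the energy there? In the calculation, once 25% of the stretch of the path in which the bonds change lies behind, the electronic energy at B3LYP-D3(BJ)/def2-SVP in the gas phase has come to 6.3 kcal/mol above the minimum at the reactant end of the path; N8-N2 measures 2.36 Å (bond order 0.25).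

How high is the barrier itself? The climb comes out as a barrier of 6.3 kcal/mol in electronic energy above the minimum at the reactant end of the path at B3LYP-D3(BJ)/def2-SVP in the gas phase, and beside it stands a barrier of 8.9 kcal/mol in electronic energy above the minimum at the reactant end of the path at ωB97M-V/def2-TZVP//B3LYP-D3(BJ)/def2-SVP in the gas phase.

Where on the stretch does the saddle point come? The transition state comes at 30% of the stretch of the path in which the bonds change. How far has the forming bond come at that saddle point? Early or late is judged here by the bond order: the forming bond has come 20% of its way at the transition state (early under 40%, late over 60%), which makes it early; the place on the way, in per cent of the stretch, is a second measure.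

The atoms to look at next are N8 and N2 once more, now with the ring in view. In the computed path, once 98% of the stretch of the path in which the bonds change lies behind, the electronic energy at B3LYP-D3(BJ)/def2-SVP in the gas phase has come to 10.4 kcal/mol below the minimum at the reactant end of the path; N8-N2 measures 1.44 Å (bond order 1.12). The path goes on beyond the point at 98% of that stretch: the energy there is still 7.3 kcal/mol above the minimum at the product end of the path. The calculation arrives at a reaction energy that comes to -17.7 kcal/mol in electronic energy between the minima at the two ends of the path at B3LYP-D3(BJ)/def2-SVP in the gas phase.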